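The step `Cl[C:9]#[N+:1][N-:8]c1ccccc1.C[C:4]#[C:6]CO>>C[c:4]1[c:9](Cl)[n:1][n:8](-c2ccccc2)[c:6]1CO` has two bonds to make, C9-C4 and N8-C6, and none is drawn as breaking. The step drawn here, read from left to right, is a 1,3-dipolar cycloaddition of a nitrile imine to an alkyne. In `Cl[C:9]#[N+:1][N-:8]c1ccccc1` a chain of heavy atoms runs from chlorine through C9 and N1 to N8. C9 carries the chlorine atom and is joined to N1 by a triple bond; N1 carries a formal positive charge, and N8 carries a formal negative charge and the phenyl group. In `C[C:4]#[C:6]CO` a triple bond joins C4 and C6; C4 carries the methyl group and C6 the hydroxymethyl group. Each new bond joins one end of the chain to one carbon of the triple bond: C9 goes to C4 and N8 goes to C6. N1 takes on no new partner. The drawn outcome is `C[c:4]1[c:9](Cl)[n:1][n:8](-c2ccccc2)[c:6]1CO`, a five-membered ring that runs C4, C9, N1, N8, C6 and back to C4. C9-N1 and C4-C6, triple bonds on the left, are ring bonds on the right. Chlorine stays on C9, the phenyl group on N8, the methyl group on C4 and the hydroxymethyl group on C6. All atoms of both reactants reappear in the drawn product, with nothing split off.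

With the atoms named, the path can be followed from the reactant end to the product end. For the energies, unless something else is named, an energy here is an electronic energy at B3LYP-D3(BJ)/def2-SVP in the gas phase, and a barrier is counted from the complex of the two partners. For the bonds, by bond order is meant the Wiberg bond order in the IAO basis, by charge the IAO charge. The path has a single stage. Where on this path does the transition state lie? The transition state comes at 15% of the stretch of the path in which the bonds change. How far have the two forming bonds changed there? The two forming bonds have made 14% of their change in bond order at the transition state, on average: by that measure (under 40% early, over 60% late) it is early; where it lies on the way, in per cent of the stretch, is another measure. How high does the transition state stand? The step has a barrier of 7.1 kcal/mol in electronic energy above the complex of the two partners at B3LYP-D3(BJ)/def2-SVP in the gas phase. The climb comes out as a barrier of 9.8 kcal/mol in electronic energy above the complex of the two partners at ωB97M-V/def2-TZVP//B3LYP-D3(BJ)/def2-SVP in the gas phase. Do C9-C4 and N8-C6 change together or one after the other? Along the path C9-C4 changes before N8-C6. In terms of the stretch itself, C9-C4 reaches half of its change at 36% of the stretch of the path in which the bonds change, and N8-C6 reaches half of its change at 58% of that stretch.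

The pair to watch is C9 and C4, and beside it N8 and C6: 24% into the stretch of the path in which the bonds change, the electronic energy at B3LYP-D3(BJ)/def2-SVP in the gas phase stands at 5.7 kcal/mol above the complex of the two partners; C9-C4 is 2.11 Å long (bond order 0.38), N8-C6 is 2.56 Å long (0.21). The same two pairs of atoms, C9 with C4 and N8 with C6, are read once more: 98% into that stretch the energy stands at -81.8 kcal/mol; C9-C4 is 1.43 Å long (bond order 1.22), N8-C6 is 1.44 Å long (1.13). At 98% of that stretch the path is not yet at its end: the energy there lies 19.7 kcal/mol above the minimum at the product end of the path. The calculation gives a reaction energy of -101.5 kcal/mol in electronic energy between the minima at the two ends of the path at B3LYP-D3(BJ)/def2-SVP in the gas phase.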